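Bonds to make and bonds to take down to single: the labels in `[H]/[N:7]=[C:5](C)\[C:9](C)=[C:4](/C)O>>C[C@:5]12[NH:7][C@@:9]1(C)[C@:4]2(C)O` name them. The steps classed with this one are steps that start from one molecule, taken from a public data set and computed anew; they share one pattern of bonds with it: a carbon-carbon bond forms, a carbon-nitrogen bond forms, a carbon-carbon double bond becomes a single bond and a carbon-nitrogen double bond becomes a single bond. The class takes in which changing bonds share an atom and leaves out all else in a structure; in size the members go up to 9 non-hydrogen atoms.

Two bonds form here, C4-C5 and C9-N7. C4-C9 drops to a single bond, and C5-N7 drops to a single bond. The reactant is an open chain with an imine at one end and an enol at the other, its backbone running N7, C5, C9, C4. N7 carries one hydrogen and its double bond to C5. C5 bears a methyl group, and C9 bears another. C4, at the other end of the chain, bears a methyl group and a hydroxyl group, and its double bond runs to C9. Each end of the chain is joined to the atom two places along it: C4 to C5, and N7 to C9. At the saddle point C4, C5, C9 and N7 make up a ring of four atoms.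

The product, `C[C@:4]1(O)[C@:9]2(C)[NH:7][C@:5]12C`, has no double bond. It holds two three-membered rings, one of C4, C5 and C9 and one of N7, C5 and C9, with C5 and C9 common to both. N7 is now an amine nitrogen carrying its hydrogen between two ring carbons. C5 and C9 each bear three ring bonds and a methyl group, and C4 bears two ring bonds, a methyl group and a hydroxyl group.

Geometries from B3LYP-D3(BJ)/def2-SVP; on them electronic energies in the gas phase, barriers from the minimum at the reactant end of the path. At B3LYP-D3(BJ)/def2-SVP this step's barrier is 92.0 kcal/mol, at ωB97M-V/def2-TZVP 93.9 kcal/mol: a move by +1.9 kcal/mol. For that change the class's median is -2.8 kcal/mol over 91 steps computed alike; eight of ten lie between -6.6 kcal/mol and +1.3 kcal/mol; this step lies over the upper end of that span. The class's median move, -2.8 kcal/mol, is smaller than the allowance, so it is the allowance that counts; the barrier at ωB97M-V/def2-TZVP of a next step computed alike is estimated by its barrier at B3LYP-D3(BJ)/def2-SVP with the class's median added, give or take 4.1 kcal/mol: it held in eight of ten or more of these steps. This step's own barriers, 92.0 kcal/mol at B3LYP-D3(BJ)/def2-SVP and 93.9 kcal/mol at ωB97M-V/def2-TZVP, differ by 1.9 kcal/mol; with the median added the sum reads 89.2 kcal/mol and misses by 4.7 kcal/mol: outside the allowance; for this one step adding the median widens the miss. This step is itself among the 91 steps counted.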